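Start with the drawn reaction and with what sits on each labelled atom: `CC[C@@:6]1(C(F)F)[CH2:3][C:8](=O)[O:4]1>>CC[C:6](C(F)F)=[O:4].O=[C:8]=[CH2:3]`. As drawn, from left to right, this step is a [2+2] cycloreversion of a beta-lactone to a ketene and a carbonyl compound. What sits at C6? It carries an ethyl group and a difluoromethyl group, and its other two bonds belong to the ring, one to O4 and one to C3. Those four partners are all different, so C6 is a stereocentre in the reactant as drawn. And next door? C3 is a methylene carbon with two hydrogens, bonded to C6 and to C8. C8 is the carbonyl carbon of the lactone: it bears an exocyclic oxygen by a double bond, and its single bonds go to C3 and to the ring oxygen O4. O4 links C8 to C6. You are looking at one molecule with a four-membered ring, and neither the ethyl group nor the difluoromethyl group belongs to that ring. Which bonds change? C3-C6 breaks and O4-C8 breaks, two ring bonds that share no atom. What is new? C6-O4 rises to a double bond, and that gives the ketone `CC[C:6](=[O:4])C(F)F`, with the ethyl and difluoromethyl groups still on C6 and O4 as its carbonyl oxygen. C3-C8 rises to a double bond, and that gives the ketene `[CH2:3]=[C:8]=O`, in which C8 bears the methylene carbon C3 and its oxygen by double bonds. Neither product has a ring, and the ketone has no stereocentre. The two fluorine atoms stay on the difluoromethyl carbon, a neighbour of C6, on both sides of the arrow. Electronic energies in the gas phase, barriers from the reactant at its lowest located minimum; both levels on geometries from B3LYP-D3(BJ)/def2-SVP. This step's barrier is 56.1 kcal/mol at B3LYP-D3(BJ)/def2-SVP and 53.1 kcal/mol at B3LYP-D3(BJ)/def2-TZVP: it moves by -3.0 kcal/mol. Of its class 161 steps are computed alike: for them that move has a median of -2.7 kcal/mol, and eight of ten lie between -3.6 kcal/mol and -2.3 kcal/mol: this step lies inside that span. What to allow for on a next step of this class computed alike: 0.9 kcal/mol around the barrier at B3LYP-D3(BJ)/def2-SVP with the class's median added, as in eight of ten or more of these steps. Tried on this step: 53.4 kcal/mol expected, 53.1 kcal/mol found at B3LYP-D3(BJ)/def2-TZVP: off by 0.3 kcal/mol, inside the allowance. On the same geometries the more reliable ωB97M-V/def2-TZVP gives this step a barrier of 60.1 kcal/mol.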